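How far does the barrier of `Fc1ccccc1[S@@:9](=[O:3])[S:6][CH2:5]c1ccccc1>>Fc1ccccc1[S:9][OH:3].c1ccc([CH:5]=[S:6])cc1` depend on the kind of calculation, and which bonds change in this step?

Start with the bonds: H5-O3 has to form, while H5-C5 and S6-S9 have to break. As drawn, from left to right, this step is a syn elimination of a thiosulfinate over five centres, giving a thiocarbonyl compound and a sulfenic acid.

Now the reactant, atom by atom. S9 is drawn as a stereocentre. It carries a fluorophenyl ring, with the fluorine on the ring carbon next to the one bonded to S9, and it also has a double bond to O3 and a single bond to S6. O3 has S9 as its one neighbour and bears no hydrogen. S6 has two neighbours, S9 and C5. C5 is a benzylic methylene carbon: it bears an unsubstituted phenyl ring and two hydrogens, and H5 is the one that travels to O3. No atom in the reactant is drawn with a formal charge.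

At the saddle point the reacting atoms O3, S9, S6, C5 and H5 form a ring of five atoms.

One molecule gives two. In the sulfenic acid `[OH:3][S:9]c1ccccc1F`, S9-O3 drops to a single bond and O3 now bears the former H5. In the thiocarbonyl compound `[S:6]=[CH:5]c1ccccc1`, C5-S6 rises to a double bond, and C5 now bears one hydrogen.

Both barriers are electronic energies in the gas phase, counted from the reactant at its lowest located minimum, on geometries from B3LYP-D3(BJ)/def2-SVP. +11.4 kcal/mol: by so much this step's barrier moves from B3LYP-D3(BJ)/def2-SVP, 15.0 kcal/mol, to ωB97M-V/def2-TZVP, 26.4 kcal/mol. In its class the 96 steps computed alike have a median move of +10.6 kcal/mol; eight of ten moves range from +9.5 kcal/mol to +11.8 kcal/mol: this step lies inside that span. The barrier at B3LYP-D3(BJ)/def2-SVP with the class's median added came within 1.2 kcal/mol of the barrier at ωB97M-V/def2-TZVP in eight of ten or more of these steps: allow for as much on a next step of the class. The bare distance between this step's two barriers is 11.4 kcal/mol; after the median is added the sum, 25.6 kcal/mol, stands 0.8 kcal/mol away, within the allowance. This step does not belong to the 96 steps counted.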